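Question: how does `C[CH2:3]/[C:2]([NH2:7])=[CH:1]\[OH:9]` split into `[NH2+]=[C-]C=O` and `CC`, where does the transition state lie on the way, and how high is the barrier?

The reactant is read off the drawing first. C2 and C1 share a double bond. C2 bears the amino nitrogen N7 and the methylene carbon C3 of an ethyl group. C1 bears the hydroxyl oxygen O9, and O9 carries H9. With labels the step is `C[CH2:3]/[C:2](=[CH:1]\[OH:9])[NH2:7]>>[O:9]=[CH:1][C-:2]=[NH2+:7].C[CH3:3]`. Three bonds change as drawn. C3-C2 breaks. O9-H9 breaks. C3-H9 forms. The ethyl group thus leaves as ethane with the hydroxyl hydrogen on it. The remaining fragment is drawn with a formyl group at C1, a formal negative charge on C2 and a formal positive charge on N7. The reacting atoms H9, O9, C1, C2 and C3 make up a ring of five atoms at the transition state.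

What would one expect from these structures alone? The forecaster reasoned that a ring of five centres is a cramped way to hand a hydrogen from oxygen to carbon. It reasoned that C3 is a plain saturated carbon with nothing next to it to steady the character that builds up as it departs. The forecaster judged the charge-separated product to be high in energy next to the neutral conjugated reactant, so it expected a strongly uphill step with a transition state that sits toward the products. On the sequence, the forecaster argued that C3 could take up H9 only once its tie to C2 had loosened, since otherwise the carbon would be five-coordinate. It therefore expected the carbon-carbon bond to change before the oxygen-hydrogen bond. The forecaster pictured one passage over one saddle, with no intermediate on the way, and it expected a very high barrier.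

Now the path itself, from the reactant end. Two conventions apply throughout: barriers are counted from the minimum at the reactant end of the path; unless something else is named they are given in electronic energy, in the gas phase, at B3LYP-D3(BJ)/def2-SVP. Also, bond orders are Wiberg bond orders in the IAO basis.

The place to look on the climb is the ring of reacting atoms, with H9 still on its oxygen: 24% into the stretch of the path in which the bonds change, the electronic energy at B3LYP-D3(BJ)/def2-SVP in the gas phase stands at 40.1 kcal/mol above the minimum at the reactant end of the path; C3-H9 is 1.80 Å long (bond order 0.07), C3-C2 is 1.95 Å long (0.78), O9-H9 is 0.98 Å long (0.77).

Where does the top of the path lie? The calculation gives that the transition state comes at 49% of the stretch of the path in which the bonds change. On the position of the saddle: the blind forecast that the transition state would be late holds: judged by how far the bond changes have come, the transition state is late.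

How high is that top? The calculation gives a 67.7 kcal/mol barrier in electronic energy above the minimum at the reactant end of the path at B3LYP-D3(BJ)/def2-SVP in the gas phase. With the second functional on the same geometries it gives a 73.8 kcal/mol barrier in electronic energy above the minimum at the reactant end of the path at ωB97M-V/def2-TZVP//B3LYP-D3(BJ)/def2-SVP in the gas phase. On the height: the blind forecast of 68.0 kcal/mol for the barrier in electronic energy above the minimum at the reactant end of the path at B3LYP-D3(BJ)/def2-SVP in the gas phase came out 0.3 kcal/mol too high, which counts as a hit.

Do the two breaking bonds go one by one? The calculation says that O9-H9 and C3-C2 are about equally far along at the transition state. On the sequence: the blind forecast that C3-C2 would change before O9-H9 along the path stays open: the calculation does not settle it.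

On the shape of the path: the forecast that the path would run in one stage holds: the path has a single stage.

What remains is the product end, where ethane and the other fragment are to be looked at as separate pieces of the drawing: 97% into the stretch of the path in which the bonds change, the electronic energy at B3LYP-D3(BJ)/def2-SVP in the gas phase stands at 49.8 kcal/mol above the minimum at the reactant end of the path; C3-H9 is 1.10 Å long (bond order 0.88), C3-C2 is 2.56 Å long (0.06), O9-H9 is 1.85 Å long (0.05).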